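The bonds that have to be made in `C[C:1]#[N+:9][CH2-:6].C/[CH:4]=[CH:3]\C1CCC1>>C[C:1]1=[N:9][CH2:6][C@H:4](C)[C@@H:3]1C1CCC1` are C1-C3 and C6-C4, and every pair of bonded atoms stays bonded. As drawn, from left to right, this step is a 1,3-dipolar cycloaddition of a nitrile ylide to an alkene.

The reactant `C[C:1]#[N+:9][CH2-:6]` is a chain of three heavy atoms with a methyl group on C1: C1 is triply bonded to N9, N9 carries the formal positive charge and is singly bonded to C6, and C6 is a methylene end with the formal negative charge. The other reactant `C/[CH:4]=[CH:3]\C1CCC1` is an alkene: C3 and C4 are doubly bonded, C4 bears a methyl group, C3 bears a cyclobutyl group, and the two groups stand cis across the double bond as drawn. Which atoms meet can be read from the drawing: C1 meets C3 and C6 meets C4. C1 and C6 are the outer atoms of the chain, so a ring closes through C1, N9, C6, C4 and C3. C3-C4 drops to a single bond. The product `C[C:1]1=[N:9][CH2:6][C@H:4](C)[C@@H:3]1C1CCC1` holds a five-membered ring that carries a cyclobutyl group and two methyl groups, and it is neutral as drawn. In it, C1 is doubly bonded to N9, N9 is singly bonded to C6, and C3 and C4 are stereocentres.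

For all that comes next, the level is B3LYP-D3(BJ)/def2-SVP in the gas phase, the energies are given in electronic energy and a barrier is counted from the complex of the two partners, unless something else is named. Likewise, by bond order is meant the Wiberg bond order in the IAO basis, by charge the IAO charge.

Take C1-C3 and C6-C4 on the climb: at 25% of the stretch of the path in which the bonds change, the electronic energy at B3LYP-D3(BJ)/def2-SVP in the gas phase is 7.8 kcal/mol above the complex of the two partners, with C1-C3 at 2.57 Å (bond order 0.12), C6-C4 at 2.67 Å (0.12). Where does the transition state lie? The transition state lies at 38% of the stretch of the path in which the bonds change. How high does it stand? The calculation places there a barrier of 9.1 kcal/mol above the complex of the two partners, in electronic energy at B3LYP-D3(BJ)/def2-SVP in the gas phase. Right beside it stands a barrier of 10.8 kcal/mol above the complex of the two partners, in electronic energy at ωB97M-V/def2-TZVP//B3LYP-D3(BJ)/def2-SVP in the gas phase. How far have the two forming bonds come in bond order at that point? At the transition state the two forming bonds stand, on average, at 24% of their change in bond order; under 40% counts as early and over 60% as late, so it is early; the per cent of the stretch measures something else, the place on the way. The path runs in one stage.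

Now back to C1-C3 and C6-C4: at 50% of the stretch of the path in which the bonds change, the electronic energy at B3LYP-D3(BJ)/def2-SVP in the gas phase is 6.8 kcal/mol above the complex of the two partners, with C1-C3 at 2.32 Å (bond order 0.38), C6-C4 at 2.29 Å (0.42). From the point at 50% of that stretch the energy has 73.0 kcal/mol yet to fall to the minimum at the product end of the path. The step has a -66.2 kcal/mol reaction energy between the minima at the two ends of the path, in electronic energy at B3LYP-D3(BJ)/def2-SVP in the gas phase. With the geometries unchanged, a better level, ωB97M-V/def2-TZVP, gives this step a reaction energy of -74.6 kcal/mol.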